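`C[C@H:5]([C:6](=O)O)/[CH:2]=[CH:8]\N`

Two bonds have to be made, C5-C8 forms and C6-C2 forms, and one bond, C5-C6, breaks. The starting material is `C[C@H:5]([C:6](=O)O)/[CH:2]=[CH:8]\N`. In it C5 carries a methyl group and the acid carbon C6, and C5 is also joined to C2, one end of the alkene whose other end, C8, bears the amino group. The product is `C[C@H:5]1[C@H:8](N)[C@@H:2]1[C:6](=O)O`. Here C5, C8 and C2 make up a cyclopropane, and the acid group now stands on C2. Read as a whole, `C[C@H:5]([C:6](=O)O)/[CH:2]=[CH:8]\N>>C[C@H:5]1[C@H:8](N)[C@@H:2]1[C:6](=O)O` shifts the acid group from one carbon to its neighbour while a small ring closes, and C2-C8 drops to a single bond.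

At the saddle point the reacting atoms C5, C6, C2 and C8 form a ring of four atoms. The saddle point and the minima on either side of it were optimised at B3LYP-D3(BJ)/def2-SVP; each other level is a single point on those geometries.

What does such a shift of a carbon group cost? How does the number read from one level to the next? What does the product cost against the starting material? A convention comes before any energy: energies are given in electronic energy at B3LYP-D3(BJ)/def2-SVP in the gas phase, unless something else is named, and a barrier is counted from the minimum at the reactant end of the path.

For the climb to the saddle point, on the geometries optimised at B3LYP-D3(BJ)/def2-SVP, the saddle point's and those of the minima on both sides, the barrier in electronic energy above the minimum at the reactant end of the path in the gas phase comes to 71.6 kcal/mol at B3LYP-D3(BJ)/def2-SVP, 71.2 kcal/mol at B3LYP/def2-SVP and 73.7 kcal/mol at ωB97M-V/def2-TZVP.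

Now the energy of the cyclopropane against the open chain. The geometry's own level gives a reaction energy of 11.6 kcal/mol in electronic energy between the minima at the two ends of the path at B3LYP-D3(BJ)/def2-SVP in the gas phase. Leaving out the dispersion term yields a reaction energy of 11.0 kcal/mol in electronic energy between the minima at the two ends of the path at B3LYP/def2-SVP//B3LYP-D3(BJ)/def2-SVP in the gas phase. The third level returns a reaction energy of 9.7 kcal/mol in electronic energy between the minima at the two ends of the path at ωB97M-V/def2-TZVP//B3LYP-D3(BJ)/def2-SVP in the gas phase.

That leaves the shifts in the barrier against the geometry's own level. As for the dispersion term, at B3LYP-D3(BJ)/def2-SVP, in electronic energy, the D3(BJ) dispersion term moves the barrier, counted from the minimum at the reactant end of the path, by 0.3 kcal/mol, which counts as about the same. As for the third level, in electronic energy in the gas phase, the change from B3LYP-D3(BJ)/def2-SVP to ωB97M-V/def2-TZVP//B3LYP-D3(BJ)/def2-SVP raises the barrier, counted from the minimum at the reactant end of the path, by 2.1 kcal/mol.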